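How does this step run, and how high is its barrier?

Look at the groups on the reacting atoms in the drawing: `CCC(=O)[N-:6][N+:3](C)=[CH2:5].C[C:2]#[C:1]C=O>>CCC(=O)[N:6]1[N:3](C)[CH2:5][C:2](C)=[C:1]1C=O`. The step drawn here, read from left to right, is a 1,3-dipolar cycloaddition of an azomethine imine to an alkyne. In the azomethine imine, C5 is a methylene end, joined by a double bond to N3. N3 carries a methyl group and the formal positive charge, and a single bond links it to N6. N6 carries the formal negative charge and a propanoyl group, bonded through its carbonyl carbon. In the alkyne, C1 and C2 are the two ends of the triple bond. C2 carries a methyl group, and C1 carries an aldehyde group. Two bonds form: C5-C2 joins the methylene end to the methyl-bearing alkyne carbon, and N6-C1 joins the acylated nitrogen to the aldehyde-bearing alkyne carbon. C5-N3 drops to a single bond, and C2-C1 drops from a triple to a double bond. The product has a new five-membered ring of N6, N3, C5, C2 and C1, and it carries no formal charges.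

Gas phase, electronic energies, barriers from the separated molecules; the geometries come from B3LYP-D3(BJ)/def2-SVP. -8.9 kcal/mol: by so much this step's barrier moves from B3LYP/def2-SVP, 13.5 kcal/mol, to B3LYP-D3(BJ)/def2-SVP, 4.6 kcal/mol. The median move among 392 steps of its class computed alike is -8.6 kcal/mol; the middle eight tenths reach from -10.1 kcal/mol to -7.3 kcal/mol: this step lies inside that span. The barrier at B3LYP-D3(BJ)/def2-SVP of a next step computed alike is estimated by its barrier at B3LYP/def2-SVP with the class's median added, give or take 1.5 kcal/mol: eight of ten or more of the counted steps lay inside. With nothing added this step's barriers at B3LYP/def2-SVP and at B3LYP-D3(BJ)/def2-SVP lie 8.9 kcal/mol apart; the sum comes to 4.9 kcal/mol with the median, 0.3 kcal/mol away: within the allowance. The 392 steps counted include this step.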